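Which groups sit on the reacting atoms in `CCO[C:1]1=[CH:9][C:5](=O)[C@H:8]1C#N>>CCO/[C:1]([CH:9]=[C:5]=O)=[CH:8]/C#N`? On the left, C1 carries an ethoxy group through its oxygen, C8 carries a cyano group and one hydrogen, C5 carries a carbonyl oxygen, and C9 carries one hydrogen.

The step drawn here, read from left to right, is an electrocyclic ring opening of a cyclobutenone to a vinylketene.

What is the molecule on the left? It is a four-membered carbon ring with one carbonyl group and one ring double bond. C1 is double-bonded to C9, C9 is joined to C5, C5 to C8, and C8 to C1. C8 is a stereocentre, drawn with a defined configuration.

What is the molecule on the right? It is an open chain running from C5 through C9 and C1 to C8, with the carbonyl oxygen at one end and the cyano group at the other.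

Which bonds change between the two sides? C5-C8 breaks, and no pair of atoms that was unbonded on the left is bonded on the right. C5-C9 rises to a double bond, and C1-C8 rises to a double bond. C9-C1 drops to a single bond.

What has become of C8? It is no longer a stereocentre but an alkene carbon, and across C1-C8 the ethoxy group and the cyano group are drawn trans to each other.

All energies are electronic energies in the gas phase; one set of geometries, optimised at B3LYP-D3(BJ)/def2-SVP, serves both levels; a reaction energy is the difference between the minima at the two ends of the path. At B3LYP-D3(BJ)/def2-SVP this step's reaction energy is -1.9 kcal/mol; at B3LYP-D3(BJ)/def2-TZVP it is -3.6 kcal/mol; that is a shift of -1.7 kcal/mol. Over 127 counted steps of this class, the median shift is -1.7 kcal/mol, with eight of ten between -2.2 kcal/mol and -1.0 kcal/mol; this step is among those counted and lies inside that span. Given a further step of the class, take 1.7 kcal/mol off the value at B3LYP-D3(BJ)/def2-SVP, and the result estimates its reaction energy at B3LYP-D3(BJ)/def2-TZVP, allowing 0.7 kcal/mol, as far as that span reaches from the median; that margin is on the change of level alone. On this step -1.9 kcal/mol less 1.7 kcal/mol gives -3.6 kcal/mol, which is the value computed at B3LYP-D3(BJ)/def2-TZVP to the tenth.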